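Question: for the ring closure `C/[N+:6]([CH2-:1])=[CH:3]/C#N.CC(C)(C)[C:9]#[CH:8]>>CC(C)(C)[C:9]1=[CH:8][CH2:1][N:6](C)[C@@H:3]1C#N`, how high is the barrier, how long are the two new bonds at the saddle point, and where on the path does the saddle point lie?

The forecaster could see the drawn structures, the list of bonds that change, and the level and medium asked for; it could see no energy, no length and no bond order. Partner A is `[CH2-:1]/[N+:6](C)=[CH:3]\C#N`, which bears C1, C3 and N6, and partner B is `[CH:8]#[C:9]C(C)(C)C`, which bears C8 and C9. In partner A the nitrogen N6 carries a methyl group and joins two carbon ends: C1 is a methylene end with the formal negative charge, and C3 bears a hydrogen and the cyano group. In partner B the triple bond joins C8, which bears a hydrogen, to C9, which bears the tert-butyl group. C1-C8 forms and C3-C9 forms, so a ring of five atoms closes, and the product is `CN1CC=C(C(C)(C)C)[C@H]1C#N`.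

The forecaster reasoned that the methylene end of the ylide is its more nucleophilic end. It reasoned that the hydrogen-bearing carbon of the alkyne is the more open and more electrophilic one. The bond between these two carbons should therefore be the shorter of the two at the saddle point. The other bond was expected to stay longer, since the forecaster thought a cyano-stabilised carbon would be slow to join a carbon next to a tert-butyl group. On the barrier, the forecaster argued that an alkyne is a poorer reaction partner than an activated alkene and that the tert-butyl group would offer no electronic help. It reasoned that leaving the complex of the two molecules would add its own cost. The forecaster judged that two long forming bonds and the large release of energy on making two single bonds should put the saddle point early.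

Now the calculation, geometry before energy. Along the whole way the path has a single stage. The optimised saddle point has C3-C9 measuring 2.64 Å at the transition state. On this distance, the forecast of 2.60 Å for C3-C9 came out 0.04 Å too short, which counts as a hit. The other contact appears as C1-C8 measuring 2.31 Å. The forecast of 2.20 Å for C1-C8 came out 0.11 Å too short, which counts as a hit. At the end of the path the ring shows C3-C9 measuring 1.53 Å at the product end of the path and C1-C8 measuring 1.50 Å.

How far have the bonds changed at the saddle point? A word on terms: by bond order is meant the Wiberg bond order in the IAO basis, by charge the IAO charge, at B3LYP-D3(BJ)/def2-SVP. The analysis finds a bond order of 0.18 for C3-C9 at the transition state and a bond order of 0.27 for C1-C8. For the pair, on average the two forming bonds stand at 22% of their change in bond order. As to the place of the saddle point on the path, the blind forecast that the transition state would be early holds: this is an early transition state.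

The energies remain, with this convention: unless something else is named, an energy here is an enthalpy at ωB97M-V/def2-TZVP on geometries from B3LYP-D3(BJ)/def2-SVP in the gas phase, and a barrier is counted from the complex of the two partners. Ring closure comes with a -68.6 kcal/mol reaction energy in enthalpy between the minima at the two ends of the path at ωB97M-V/def2-TZVP//B3LYP-D3(BJ)/def2-SVP in the gas phase. The climb out of the complex is a barrier in enthalpy above the complex of the two partners at ωB97M-V/def2-TZVP//B3LYP-D3(BJ)/def2-SVP in the gas phase that comes to 8.5 kcal/mol. For this height, the blind forecast of 12.0 kcal/mol for the barrier in enthalpy above the complex of the two partners at ωB97M-V/def2-TZVP//B3LYP-D3(BJ)/def2-SVP in the gas phase came out 3.5 kcal/mol too high.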